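Which bonds get made and broken in `C[C:2]([CH:7]=[CH2:5])=[CH2:8].C1CC[C:6](=[S:3])C1>>C[C:2]1=[CH:7][CH2:5][C:6]2(CCCC2)[S:3][CH2:8]1`?

As drawn, from left to right, this step is a hetero-Diels-Alder reaction of a diene with a thiocarbonyl compound.

New on the product side are C5-C6 and C8-S3. C6-S3 drops to a single bond, C2-C8 drops to a single bond, and C5-C7 drops to a single bond; C7-C2 rises to a double bond. The diene is isoprene, an open chain of four carbons, C8, C2, C7 and C5, with two double bonds. C5 and C8 are its methylene ends, each with two hydrogens. C2 carries the methyl group and C7 carries one hydrogen. The other reactant is cyclopentanethione, a five-membered carbon ring with a sulfur atom double-bonded to one ring carbon. That ring carbon is C6 and the sulfur is S3; C6 has two methylene neighbours in its ring and no hydrogen. The product is one molecule, with a six-membered ring holding one sulfur atom and one carbon-carbon double bond. C6 belongs to both rings of the product, with S3 and C5 as its neighbours in the new ring. C2 keeps its methyl group and is now a ring carbon of the double bond.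

Electronic energies in the gas phase are used throughout; each reaction energy is taken between the separate, relaxed molecules of the two sides; one set of geometries, optimised at B3LYP-D3(BJ)/def2-SVP, serves both levels.

From B3LYP/def2-SVP to B3LYP-D3(BJ)/def2-SVP this step's reaction energy goes from -27.4 kcal/mol to -37.4 kcal/mol: the reaction energy shifts by -10.0 kcal/mol.

For this class (160 counted steps), the shift has its median at -11.5 kcal/mol; -14.2 kcal/mol to -7.9 kcal/mol holds eight of ten; this step is not among those counted; it lies inside that span.

Given a further step of the class, its reaction energy at B3LYP/def2-SVP less 11.5 kcal/mol stands for the one at B3LYP-D3(BJ)/def2-SVP, usually to within 3.6 kcal/mol (how far that span reaches from its median); such a margin covers the move from one level to the other and says nothing of the error left at the second.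

Applied to this step, the rule turns -27.4 kcal/mol into -38.9 kcal/mol (less 11.5 kcal/mol); the value computed at B3LYP-D3(BJ)/def2-SVP is -37.4 kcal/mol, 1.5 kcal/mol away, inside the margin; without the median shift the two values lie 10.0 kcal/mol apart.

How often such an estimate holds was counted on some computed cases of the class; for further cases it may hold less often.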